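The forecaster thought of a plain alkyl azide and a plain internal alkyne on seeing the structures. Drawn with labels on the reacting atoms, the reaction is `CC[N:8]=[N+:7]=[N-:9].COC(=O)C[C:3]#[C:6]C>>CC[n:8]1[n:7][n:9][c:6](C)[c:3]1CC(=O)OC`. The step drawn here, read from left to right, is a 1,3-dipolar cycloaddition of an azide to an alkyne. Partner A is `CC[N:8]=[N+:7]=[N-:9]`, which bears N7, N8 and N9, and partner B is `C[C:6]#[C:3]CC(=O)OC`, which bears C3 and C6. In partner A the ethyl group stands on N8, N7 is the central nitrogen and N9 is the terminal nitrogen. In partner B the triple bond joins C3 and C6. C3 carries the methylene arm of the methyl ester, and C6 carries a methyl group. Two bonds form: N8-C3 at the carbon with the ester arm, and N9-C6 at the carbon with the methyl group. The product is a ring of five atoms, three nitrogens and two carbons.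

The forecaster reasoned that neither substituent conjugated directly with the triple bond. It reasoned that the azide was likewise unactivated. The alkyne would have to bend before the new ring brought any stabilization. The azide would have to lose its linear form as well. The forecaster concluded that the barrier should be that of a slow, uncatalysed step. The forecaster argued that the two new bonds should form nearly in concert, though not quite symmetrically. The forecaster reasoned that the ethyl group on N8 should hold that end back slightly. The forecaster inferred that N8-C3 should be a little longer than N9-C6 at the transition state. The forecaster pictured partially bent fragments at that point, with forming bonds short of their final lengths. It concluded that the transition state should be central.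

From here the account leaves the drawn structures and turns to the computed path. Here the level is ωB97M-V/def2-TZVP//B3LYP-D3(BJ)/def2-SVP in the gas phase, energies are told in electronic energy and a barrier is measured from the complex of the two partners, save where something else is named. The calculation gives a 25.5 kcal/mol barrier in electronic energy above the complex of the two partners at ωB97M-V/def2-TZVP//B3LYP-D3(BJ)/def2-SVP in the gas phase. The blind forecast of 27.0 kcal/mol for the barrier in electronic energy above the complex of the two partners at ωB97M-V/def2-TZVP//B3LYP-D3(BJ)/def2-SVP in the gas phase proved 1.5 kcal/mol too high, which counts as a hit. For the step as a whole, the computed path yields a reaction energy of -69.5 kcal/mol in electronic energy between the minima at the two ends of the path at ωB97M-V/def2-TZVP//B3LYP-D3(BJ)/def2-SVP in the gas phase. Two pairings of frontier orbitals link partner A and partner B. The gap from the HOMO of partner B to the LUMO of partner A at B3LYP-D3(BJ)/def2-SVP, 6.2 eV, is smaller than the gap from the HOMO of partner A to the LUMO of partner B at B3LYP-D3(BJ)/def2-SVP, 7.1 eV.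

The optimised transition state holds the reacting atoms in a ring of five atoms. One of the forming contacts in this ring has an N8-C3 distance of 2.22 Å at the transition state. The forecast of 2.25 Å for N8-C3 proved 0.03 Å too long, which counts as a hit. The other forming contact has an N9-C6 distance of 2.15 Å. The forecast of 2.15 Å for N9-C6 proved exactly right, which counts as a hit. The finished ring has an N8-C3 distance of 1.36 Å at the product end of the path and an N9-C6 distance of 1.36 Å.

The next question is how far the electrons have moved at the saddle point. The charges are IAO charges and the bond orders are of Wiberg's kind, in the IAO basis, at B3LYP-D3(BJ)/def2-SVP. The two contacts of the new ring show N8-C3 with a bond order of 0.26 at the transition state and N9-C6 with a bond order of 0.31. The nitrogen chain of partner A has N8-N7 with a bond order of 1.46 and N7-N9 with a bond order of 2.10. In partner B the carbon-carbon multiple bond appears as C3-C6 with a bond order of 2.46. Charges on the two terminal nitrogens can be set side by side as well. N8 starts with a charge of -0.29 e on N8 at the reactant end of the path and stands with a charge of -0.22 e on N8 at the transition state. N9 starts with a charge of -0.21 e on N9 at the reactant end of the path and stands with a charge of -0.18 e on N9 at the transition state.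

What remains is the look of the path and the place of the saddle point on it. Along the path the bonds change in one stage. N8-C3 has covered 21% of the way to its product bond order at the transition state, and N9-C6 has covered 23% of the way to its product bond order. At the transition state, N9-C6 and N8-C3 are about equally far along. The two forming bonds have made 22% of their change in bond order on average at the transition state. The blind forecast that the transition state would be central does not hold: the transition state is early.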